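`CC(C)(C)[CH:2]=[C:8]=O.CC(C)[CH:3]=[O:6]`

Bonds to account for, by label: C2-C3, C8-O6, C2-C8 and C3-O6, in `CC(C)(C)[CH:2]=[C:8]=O.CC(C)[CH:3]=[O:6]>>CC(C)[C@H:3]1[C@H:2](C(C)(C)C)[C:8](=O)[O:6]1`. The step drawn here, read from left to right, is a [2+2] cycloaddition of a ketene with a carbonyl compound to a beta-lactone. On the left stand two separate molecules. One is the ketene `CC(C)(C)[CH:2]=[C:8]=O`, in which C2 bears the tert-butyl group and one hydrogen and is double-bonded to C8, the central carbon, whose other double bond goes to an unlabelled oxygen. The other is the aldehyde `CC(C)[CH:3]=[O:6]`, in which C3 is the carbonyl carbon, bearing the isopropyl group and one hydrogen, and O6 is the carbonyl oxygen. On the right stands one molecule, the beta-lactone `CC(C)[C@@H:3]1[O:6][C:8](=O)[C@H:2]1C(C)(C)C`. Two bonds form. C2-C3 forms as a new carbon-carbon bond, joining the tert-butyl-bearing carbon of the ketene to the carbonyl carbon of the aldehyde. C8-O6 forms as a new carbon-oxygen bond, joining the central carbon of the ketene to the aldehyde oxygen. C2-C8 drops to a single bond. C3-O6 drops to a single bond. The product's ring has four members. In that ring O6 is the ester oxygen and C8 is the lactone's carbonyl carbon. C2 and C3 are stereocentres in the product, each drawn with a defined configuration. The level is B3LYP-D3(BJ)/def2-SVP in the gas phase, for geometries and harmonic frequencies too; a reaction energy here is the product side's energy less the reactant side's, taken between the separate, relaxed molecules of the two sides; in this class two molecules become one; each species counts as an ideal gas at 1 atm, 298.15 K. This step's reaction energy: -35.5 kcal/mol in electronic energy, -16.2 kcal/mol in free energy; the correction is +19.3 kcal/mol. +15.5 kcal/mol is the entropy term by itself: two freely moving molecules have become one, which trades translation and rotation for vibration; beside the entropy term stands +3.8 kcal/mol of zero-point energy and thermal enthalpy. Over all 22,021 computed steps in which two molecules become one, whatever their class, none larger than 28 non-hydrogen atoms, +18.1 kcal/mol is the median correction, and from +16.1 kcal/mol to +19.7 kcal/mol lie four in five; for a step whose class is not counted, that gives: electronic reaction energy plus 18.1 kcal/mol, margin 2.0 kcal/mol. That margin comes from the classes counted, most of them cycloadditions, and does not hold for every class: many steps that join two molecules add only about 15 kcal/mol. Narrowed to this class (383 counted steps) the median correction is +18.2 kcal/mol and four in five fall between +17.1 kcal/mol and +19.0 kcal/mol; this step's own correction lies over that range. On a further step of the class the estimate of the reaction energy in free energy is its electronic reaction energy plus 18.2 kcal/mol, give or take 1.1 kcal/mol, as far as that range reaches from the median; what the margin covers is the correction's spread, not the error of a reaction energy. The coarser rule, worked on this step, gives -17.4 kcal/mol where the calculation has -16.2 kcal/mol: 1.2 kcal/mol apart, inside the coarser rule's margin of 2.0 kcal/mol. With the class known, -35.5 kcal/mol plus 18.2 kcal/mol comes to -17.3 kcal/mol, which leaves 1.1 kcal/mol to the computed -16.2 kcal/mol, inside the class's margin of 1.1 kcal/mol; on this step the class's rule is the closer of the two; since the class's margin is the longer side of the class's range, a step beyond the end nearer the median can still lie inside that margin.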